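Student: If a paper quotes one barrier for this hydrogen shift, how does that number depend on the level it was obtained at?

Tutor: Let us start with the molecule itself, `Fc1cc(F)cc([CH2:9]/[CH:7]=[CH:2]\[CH:1]=[CH2:8])c1`. C9 is a methylene carbon. On one side it carries the difluorophenyl ring, with the two fluorine atoms on the ring carbons meta to it, and on the other side it is bonded to C7. From C7 a chain of two double bonds runs out through C2 and C1 to the terminal methylene C8. H9 sits on C9.

In the product, `Fc1cc(F)cc(/[CH:9]=[CH:7]/[CH:2]=[CH:1]\[CH3:8])c1`, the same hydrogen sits on C8, which has become a methyl group. So H9-C9 breaks and H9-C8 forms. The chain between them is redrawn: C9-C7 rises to a double bond, and C2-C1 rises to a double bond. C7-C2 drops to a single bond, and C1-C8 drops to a single bond. The new diene now begins at the carbon attached to the ring.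

The saddle point and the minima on both sides were optimised once. For the energies we need a convention: the level is B3LYP-D3(BJ)/def2-SVP in the gas phase and the energies are given in electronic energy, unless something else is named; a barrier is counted from the reactant at its lowest located minimum. Every other level is a single point on those same geometries.

What does each change of level do to the barrier? What do the barriers themselves come to?

Take the shifts, beginning with the relative of the geometry's own level: going from B3LYP-D3(BJ)/def2-SVP to B3LYP/6-31G(d)//B3LYP-D3(BJ)/def2-SVP, in electronic energy in the gas phase, raises the barrier, counted from the reactant at its lowest located minimum, by 1.8 kcal/mol. Next come three levels that share one name and differ in basis set. For the one with the geometry's own basis set, going from B3LYP-D3(BJ)/def2-SVP to ωB97X-D/def2-SVP//B3LYP-D3(BJ)/def2-SVP, in electronic energy in the gas phase, raises the barrier, counted from the reactant at its lowest located minimum, by 2.4 kcal/mol. Then, going from B3LYP-D3(BJ)/def2-SVP to ωB97X-D/6-311+G(d,p)//B3LYP-D3(BJ)/def2-SVP, in electronic energy in the gas phase, raises the barrier, counted from the reactant at its lowest located minimum, by 3.8 kcal/mol. With the triple-zeta set of the same family, going from B3LYP-D3(BJ)/def2-SVP to ωB97X-D/def2-TZVP//B3LYP-D3(BJ)/def2-SVP, in electronic energy in the gas phase, raises the barrier, counted from the reactant at its lowest located minimum, by 4.0 kcal/mol. Finally, going from B3LYP-D3(BJ)/def2-SVP to ωB97M-V/def2-TZVP//B3LYP-D3(BJ)/def2-SVP, in electronic energy in the gas phase, raises the barrier, counted from the reactant at its lowest located minimum, by 4.4 kcal/mol.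

Now the barriers, in that order. The starting figure is a 31.0 kcal/mol barrier in electronic energy above the reactant at its lowest located minimum at B3LYP-D3(BJ)/def2-SVP in the gas phase. Its relative yields a 32.9 kcal/mol barrier in electronic energy above the reactant at its lowest located minimum at B3LYP/6-31G(d)//B3LYP-D3(BJ)/def2-SVP in the gas phase. The three related levels follow, with a 33.4 kcal/mol barrier in electronic energy above the reactant at its lowest located minimum at ωB97X-D/def2-SVP//B3LYP-D3(BJ)/def2-SVP in the gas phase. After it stands a 34.8 kcal/mol barrier in electronic energy above the reactant at its lowest located minimum at ωB97X-D/6-311+G(d,p)//B3LYP-D3(BJ)/def2-SVP in the gas phase. The third of them has a 35.0 kcal/mol barrier in electronic energy above the reactant at its lowest located minimum at ωB97X-D/def2-TZVP//B3LYP-D3(BJ)/def2-SVP in the gas phase. The remaining level returns a 35.4 kcal/mol barrier in electronic energy above the reactant at its lowest located minimum at ωB97M-V/def2-TZVP//B3LYP-D3(BJ)/def2-SVP in the gas phase.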